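`N[C:2](O)=[O:4].O=[C:8]=[N:6]O`

Take the ring of four reacting atoms at the saddle point, C2, N6, C8 and O4, and find them in the reaction as drawn: `N[C:2](O)=[O:4].O=[C:8]=[N:6]O>>N[C:2]1(O)[O:4][C:8](=O)[N:6]1O`. The steps classed with this one are steps that start from two molecules, taken from a public data set and computed anew; they share one pattern of bonds with it: a carbon-nitrogen bond forms, a carbon-oxygen bond forms, a carbon-nitrogen double bond becomes a single bond and a carbon-oxygen double bond becomes a single bond. Of a structure only the changing bonds, and which of them have an atom in common, decide on membership; 9 non-hydrogen atoms is the largest member's size.

What are the two molecules? The first is carbamic acid, `N[C:2](=[O:4])O`: you see its carbon C2 carrying an amino group and a hydroxyl group, with a double bond to O4. The second is an isocyanate, `O=[C:8]=[N:6]O`: its carbon C8 has one double bond to N6 and another to an oxygen outside the reacting atoms, and N6 carries a hydroxyl group. Which atoms pair up? The new bond C2-N6 forms, and the new bond O4-C8 forms. In the same step, C2-O4 drops to a single bond, and N6-C8 drops to a single bond. What is new in the product, `N[C:2]1(O)[O:4][C:8](=O)[N:6]1O`? You now have a closed ring, with four single bonds at C2: to the amino group, the hydroxyl group, O4 and N6. O4 bears two ring carbons, C8 has one remaining double bond, to its oxygen, and N6 bears its hydroxyl group and two ring carbons.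

In this class two molecules meet at the saddle point; its barriers here are measured from the separated molecules, at B3LYP-D3(BJ)/def2-SVP, gas phase, on that level's own geometries and harmonic frequencies. The zero-point energy is the vibrational energy left at absolute zero; the saddle point's share less the starting point's is added to the electronic barrier. The electronic barrier of this step, 17.1 kcal/mol, becomes 18.6 kcal/mol with zero-point energy: the correction amounts to +1.5 kcal/mol. Over 46 counted steps of the class: a median correction of +1.6 kcal/mol, +0.9 kcal/mol to +2.3 kcal/mol for four in five; this step's correction lies inside that range. To estimate a further step of this class, add 1.6 kcal/mol to its electronic barrier and expect to be within 0.7 kcal/mol, as for at least four in five counted steps. Here: 18.7 kcal/mol by the sum, 18.6 kcal/mol by the calculation: 0.1 kcal/mol apart, inside the margin.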